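Question: how high is the barrier of the rearrangement `CC(C)O/[CH:4]=[CH:7]/[CH2:8][O:6][C:2]#[N:1]>>CC(C)O[C@H:4]([CH:7]=[CH2:8])[N:1]=[C:2]=[O:6]`, how long are the two changing bonds at its transition state, and where along the path does that transition state lie?

The forecaster could see the two drawn structures, the list of bonds that change, the level and the medium. It could see no energy, no length and no bond order. The drawing of `CC(C)O/[CH:4]=[CH:7]/[CH2:8][O:6][C:2]#[N:1]` has a cyanate group bound through O6 to the methylene carbon C8. C8 is joined to C7, and C7 is doubly bonded to C4, which bears the isopropoxy group. In `CC(C)O[C@H:4]([CH:7]=[CH2:8])[N:1]=[C:2]=[O:6]` the nitrogen N1 sits on C4, and the group is now an isocyanate. The bond N1-C4 forms and the bond O6-C8 breaks. C8-C7 and C2-O6 rise to double bonds, while C7-C4 drops to a single bond and N1-C2 drops from a triple to a double bond. The reacting atoms N1, C2, O6, C8, C7 and C4 form a ring of six atoms at the transition state.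

The forecaster reasoned that the isocyanate should be worth much more in bonding than the cyanate. It expected a strongly downhill step for that reason, and it inferred that such a step should have an early transition state. The breaking bond would then be only moderately stretched, and the forming bond would still be long. The forecaster argued that the cyanate fragment should leave readily as an anion, and that the allyl part could carry positive charge. It expected the cleavage at oxygen to run ahead of the attack by nitrogen. In the forecaster's view the isopropoxy group would donate into the developing cation at the carbon where nitrogen arrives. That donation was thought to bring the barrier below that of an unsubstituted allyl cyanate, and the forecaster thought that it would also let the nitrogen stay distant. From these arguments the forecaster guessed a barrier, a length for each of the two bonds, and an early position.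

Now the geometry of the saddle point, beginning with the breaking bond. The path starts with O6-C8 at 1.51 Å at the reactant end of the path. The optimised saddle point has O6-C8 at 2.04 Å at the transition state. The forecast of 2.05 Å for O6-C8 was 0.01 Å too long, which counts as a hit. The forming bond is the other distance to ask about. In the same structure the calculation finds N1-C4 at 2.70 Å, and the path ends with N1-C4 at 1.47 Å at the product end of the path. On this second distance, the blind forecast of 2.35 Å for N1-C4 at the transition state was 0.35 Å too short.

How far has each bond come in terms of bonding? A word on the measures: the bond orders are of Wiberg's kind, in the IAO basis and the charges are IAO charges, at B3LYP-D3(BJ)/def2-SVP. For the breaking bond, O6-C8 stands at 60% of its change in bond order at the transition state. For the forming bond, N1-C4 stands at 9% of its change in bond order. Over both, the two forming and breaking bonds have made 34% of their change in bond order on average. As to the position of the saddle point, the blind forecast that the transition state would be early holds: this is an early transition state.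

The remaining part of the question is the energy. By convention, energies are given in electronic energy at PBE0-D3(BJ)/def2-TZVP//B3LYP-D3(BJ)/def2-SVP in the gas phase, unless something else is named, and a barrier is counted from the reactant at its lowest located minimum. The product side lies at a reaction energy of -24.6 kcal/mol in electronic energy between the separate, relaxed molecules of the two sides at PBE0-D3(BJ)/def2-TZVP//B3LYP-D3(BJ)/def2-SVP in the gas phase. The height of the saddle point comes out as a barrier of 8.1 kcal/mol in electronic energy above the reactant at its lowest located minimum at PBE0-D3(BJ)/def2-TZVP//B3LYP-D3(BJ)/def2-SVP in the gas phase. Against that figure, the blind forecast of 19.0 kcal/mol for the barrier in electronic energy above the reactant at its lowest located minimum at PBE0-D3(BJ)/def2-TZVP//B3LYP-D3(BJ)/def2-SVP in the gas phase was 10.9 kcal/mol too high.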